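`C[S@+:4]([CH2-:9])[CH2:5][CH:2](CC#N)CC#N`

The ring in which the bonds change has five atoms, H2, C9, S4, C5 and C2, and it can be traced in the reaction as drawn: `C[S@+:4]([CH2-:9])[CH2:5][CH:2](CC#N)CC#N>>C[S:4][CH3:9].N#CC[C:2](CC#N)=[CH2:5]`. The step drawn here, read from left to right, is an alpha',beta elimination of a free sulfonium ylide over five centres, the ylide carbon taking the beta hydrogen, giving an alkene and a sulfide.

The starting material is one overall neutral molecule with two formal charges in it: S4 carries the plus and the methylene carbon C9 carries the minus. The third carbon group on S4, beside C9 and C5, is a methyl group, and S4 is drawn with a defined configuration. C5 is a methylene group that links S4 to C2. C2 holds H2 and two cyanomethyl groups, and each cyano group stands one methylene away from C2.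

The product side has two neutral molecules with no formal charges. One is dimethyl sulfide, `C[S:4][CH3:9]`, in which C9 has become a methyl group. The other is the alkene `[CH2:5]=[C:2](CC#N)CC#N`, which has lost the sulfur and has a terminal methylene group at C5. Its C2 carries no hydrogen.

Of the drawn bonds, one forms and two break. H2-C9 is the new bond. H2-C2 breaks. C5-S4 breaks as well, and it is the bond whose loss separates the two products. C2-C5 rises to a double bond. The defined configuration at S4 has no counterpart in the sulfide, whose sulfur carries two identical methyl groups.

In this class one molecule becomes two; the geometries, the harmonic frequencies and the energies all come from one level, B3LYP-D3(BJ)/def2-SVP in the gas phase; both reaction energies are differences between the separate, relaxed molecules of the two sides, product side less reactant side. For this step the calculation gives a reaction energy of -29.7 kcal/mol in electronic energy and of -31.2 kcal/mol with zero-point energy: its correction is -1.5 kcal/mol. The correction is a change in zero-point energy, the energy that every vibration keeps even at absolute zero: where one molecule splits, some of its vibrations turn into translation and rotation of the two parts, which takes from the product side's zero-point energy. Leaving the class aside and counting all 8,144 computed steps in which one molecule becomes two, none larger than 24 non-hydrogen atoms, -3.8 kcal/mol is the median correction, and from -5.0 kcal/mol to -2.4 kcal/mol lie four in five; without a class to go by, the estimate is the electronic reaction energy less 3.8 kcal/mol, give or take 1.4 kcal/mol. -1.2 kcal/mol is the median correction of 50 counted steps of this one class; four in five of them lie from -1.7 kcal/mol to -1.0 kcal/mol; the step told here stands inside that range. With the class known, take 1.2 kcal/mol off a further step's electronic reaction energy to get the one with zero-point energy, with a margin of 0.5 kcal/mol, that range's farthest reach from its median; what the margin covers is the correction's spread, not the error of a reaction energy. On this step, by the count of molecules alone, -29.7 kcal/mol less 3.8 kcal/mol gives -33.5 kcal/mol, 2.3 kcal/mol from the computed -31.2 kcal/mol: outside the count's margin of 1.4 kcal/mol. The class's rule on this step: -29.7 kcal/mol less 1.2 kcal/mol gives -30.9 kcal/mol, 0.3 kcal/mol from the computed -31.2 kcal/mol, inside the class's margin of 0.5 kcal/mol; of the two the class's rule lands nearer.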